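`[F:9][C:6][F:2].FC(F)(F)c1ccc([C:8]#[C:3]c2ccccc2)cc1`

Question: by what path does the carbene carbon C6 add across the triple bond C8-C3 of the alkyne in `[F:9][C:6][F:2].FC(F)(F)c1ccc([C:8]#[C:3]c2ccccc2)cc1>>FC(F)(F)c1ccc([C:8]2=[C:3](c3ccccc3)[C@@:6]2([F:9])[F:2])cc1`, and where on that path do the barrier and the changes of the bonds lie?

Answer: two bonds have to be made, C6-C8 and C6-C3, and no bond is drawn as broken. C8 and C3 are triply bonded on the left of the arrow and doubly bonded on the right. C6 carries F9 and F2 on both sides of the arrow, and on the right it has C8 and C3 as neighbours as well, so it holds four bonds there. C8 bears a benzene ring with a trifluoromethyl group in the para position, and C3 bears a plain phenyl ring. Both rings are drawn alike on the two sides of the arrow. The product holds a three-membered ring. C6 is the one atom that both new bonds share, so its distances to C8 and to C3 are the ones to watch. What the drawing leaves open is the course between these two ends.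

The step drawn here, read from left to right, is an addition of a singlet carbene to an alkyne (a cyclopropene forms).

Energies are given in electronic energy at B3LYP-D3(BJ)/def2-SVP in the gas phase, unless something else is named, and a barrier is counted from the complex of the two partners. The bond orders are of Wiberg's kind, in the IAO basis.

Look at C6 and its distances to C8 and C3: at 2% of the stretch of the path in which the bonds change the electronic energy at B3LYP-D3(BJ)/def2-SVP in the gas phase is 2.6 kcal/mol above the complex of the two partners, with C6-C8 at 2.79 Å (bond order 0.06), C6-C3 at 2.64 Å (0.07).

Where does the transition state lie? The transition state comes at 35% of the stretch of the path in which the bonds change.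

How high is it? The calculation gives a barrier in electronic energy above the complex of the two partners at B3LYP-D3(BJ)/def2-SVP in the gas phase that comes to 6.0 kcal/mol. Beside it stands a barrier in electronic energy above the complex of the two partners at ωB97M-V/def2-TZVP//B3LYP-D3(BJ)/def2-SVP in the gas phase that comes to 9.4 kcal/mol.

How far have the bonds come at that point? Judged by how far the bond changes have come at the transition state, 26% on average (under 40% early, over 60% late), the transition state is early; the per cent of the stretch says where it lies on the way, which is another measure.

C8 and C3 carry different rings. Do C6-C8 and C6-C3 change together or one after the other? Along the path C6-C8 lags behind C6-C3. C6-C3 is half changed at 45% of the stretch of the path in which the bonds change, while C6-C8 is half changed at 65% of that stretch. The path runs in one stage.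

Turn again to C6 and to its bonds with C8 and C3: at 100% of the stretch of the path in which the bonds change the electronic energy at B3LYP-D3(BJ)/def2-SVP in the gas phase is 32.5 kcal/mol below the complex of the two partners, with C6-C8 at 1.53 Å (bond order 0.88), C6-C3 at 1.43 Å (1.02).

At 100% of that stretch the path is not yet at its end: the energy there lies 19.8 kcal/mol above the minimum at the product end of the path. The whole step has a reaction energy of -52.3 kcal/mol in electronic energy between the minima at the two ends of the path at B3LYP-D3(BJ)/def2-SVP in the gas phase.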